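Bonds to make and break in `c1cc([C@@H]2CCCC[C@@H]2N2CCC3(CC2)C(NC[N:2]3CC2CCCCC2)=O)ccc1.C[CH2:7][Br:8]>>C[CH2:7][N@@+:2]1(CC2CCCCC2)CNC(=O)C12CCN([C@H]1CCCC[C@H]1c1ccccc1)CC2.[Br-:8]`: N2-C7 has to form and C7-Br8 has to break. The step is a substitution of halide by a tertiary amine.

Now the drawn structures. The substrate has a five-membered ring and a six-membered ring that share one carbon. N2 belongs to the ring with the carbonyl group. Its three carbon neighbours are that shared carbon, a ring methylene and the methylene of the cyclohexylmethyl group. The six-membered ring holds a second tertiary nitrogen, which bears the phenyl-substituted cyclohexyl group and keeps all its bonds in this step. C7 is a methylene carrying a methyl group and Br8. In the product N2 bears four carbons and a formal positive charge, and Br8 is a bromide anion.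

Open questions for later me: how stretched is C7-Br8 at the transition state, and how close is N2 to C7 there? How straight is the line through the three reacting atoms? Which partner gives electrons? What is the barrier?

Lengths come next, picture by picture. On the reactant side, the calculation shows C7-Br8 of length 1.95 Å at the path's reactant end. The saddle point shows lengths of 2.02 Å for N2-C7 and 2.60 Å for C7-Br8 in the transition structure. On the other side stands N2-C7 at 1.52 Å at the path's product end. The computed geometry of the saddle point has N2-C7-Br8 at 156° at the saddle.

How far has each bond changed in that one picture? Here, the charges and the Wiberg bond orders were computed with GFN2-xTB. The transition state has a bond order of 0.35 for N2-C7 at the saddle point and a bond order of 0.51 for C7-Br8.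

Which partner gives electrons? In the calculation, the substrate has given up charge at the transition state, and the bromoethane has taken up charge at the saddle point.

Now the height. OrbMol v2 (a neural network potential) produced both energies and geometries. For the energy, energies are gas-phase electronic energy, measured from the partners' complex, if nothing else is said. This step comes out with a barrier that comes to 40.6 kcal/mol. A single initial conformer underlies the barrier. The potential was built to copy ωB97M-V/def2-TZVPD.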